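Bonds to make and break in `C[N:7]([Cl:6])[B-:4]1([c:5]2ccccc2Cl)OCCO1>>C[N:7]([B:4]1OCCO1)[c:5]1ccccc1Cl.[Cl-:6]`: C5-N7 forms, C5-B4 breaks, N7-Cl6 breaks. On the left, B4 carries the formal negative charge and is bonded to the aryl carbon C5, to N7 and to two ring oxygens. N7 holds a methyl group, Cl6 and B4. On the right, Cl6 stands apart as chloride. N7 holds the methyl group, the aryl ring through C5, and B4, while B4 has no formal charge and is bonded to N7 and the two ring oxygens. The ring with the two oxygens is five-membered on both sides of the arrow. The aryl ring keeps its unlabelled chlorine, ortho to C5, on both sides too.

As drawn, from left to right, this step is a shift of carbon from boron to nitrogen with loss of chloride.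

Open questions for later me: how high is the saddle point above the reactant? What becomes of that number when the energy method changes on the same structures? And what becomes of it when the surrounding medium changes? One saddle point can carry several correct numbers called the barrier, and each one needs its conditions attached.

Conventions now, ahead of any number: energies are given in electronic energy at ωB97M-V/def2-TZVP//B3LYP-D3(BJ)/ma-def2-SVP (with p functions on hydrogen) in a conductor-like polarizable continuum model of tetrahydrofuran and a barrier is counted from the reactant at its lowest located minimum, unless something else is named; the geometries were optimised in that medium too. On that footing the climb comes out as a 23.1 kcal/mol barrier in electronic energy above the reactant at its lowest located minimum at ωB97M-V/def2-TZVP//B3LYP-D3(BJ)/ma-def2-SVP (with p functions on hydrogen) in a conductor-like polarizable continuum model of tetrahydrofuran.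

Next I hold the structures still and change only the energy method. Keeping the structures of the saddle point and of the minima on both sides as B3LYP-D3(BJ)/ma-def2-SVP (with p functions on hydrogen) gave them, the barrier in electronic energy above the reactant at its lowest located minimum in a conductor-like polarizable continuum model of tetrahydrofuran is 13.1 kcal/mol at B3LYP-D3(BJ)/ma-def2-SVP (with p functions on hydrogen), 19.6 kcal/mol at PBE0-D3(BJ)/def2-TZVP, 21.7 kcal/mol at ωB97X-D/def2-TZVP and 23.1 kcal/mol at ωB97M-V/def2-TZVP.

Last, the surroundings: what happens to the barrier between having no surrounding medium and having one? For the medium used for the geometries, the barrier, counted from the reactant at its lowest located minimum, falls by 6.2 kcal/mol on the way from the gas phase into a conductor-like polarizable continuum model of tetrahydrofuran, at B3LYP-D3(BJ)/ma-def2-SVP (with p functions on hydrogen), both on the geometries optimised in a conductor-like polarizable continuum model of tetrahydrofuran, in electronic energy. With a second medium, the barrier, counted from the reactant at its lowest located minimum, falls by 6.4 kcal/mol on the way from the gas phase into a conductor-like polarizable continuum model of dichloromethane, at B3LYP-D3(BJ)/ma-def2-SVP (with p functions on hydrogen), both on the geometries optimised in a conductor-like polarizable continuum model of tetrahydrofuran, in electronic energy. With a third, the barrier, counted from the reactant at its lowest located minimum, falls by 7.6 kcal/mol on the way from the gas phase into a conductor-like polarizable continuum model of water, at B3LYP-D3(BJ)/ma-def2-SVP (with p functions on hydrogen), both on the geometries optimised in a conductor-like polarizable continuum model of tetrahydrofuran, in electronic energy.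

Where does the step lead? The step has a -63.1 kcal/mol reaction energy in electronic energy between the minima at the two ends of the path at ωB97M-V/def2-TZVP//B3LYP-D3(BJ)/ma-def2-SVP (with p functions on hydrogen) in a conductor-like polarizable continuum model of tetrahydrofuran. The path shows a -71.8 kcal/mol reaction energy in electronic energy between the minima at the two ends of the path at B3LYP-D3(BJ)/ma-def2-SVP (with p functions on hydrogen) in a conductor-like polarizable continuum model of tetrahydrofuran.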